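Start with what you can read off `C/[CH:2]=[C:7](/N)[CH:5](C)[C:6](=O)O>>C[CH:2]1[C:7](N)([C:6](=O)O)[CH:5]1C`: an amino group on C7, a methyl group on C2, and on C5 a methyl group next to the carboxylic acid group, whose carbon is C6. What changes in this step is this: two carbon-carbon bonds form, a carbon-carbon bond breaks and a carbon-carbon double bond becomes a single bond; the class of this step holds steps that start from one molecule, taken from a public data set and computed anew, that share one pattern of such changes with it. Of a structure only the changing bonds, and which of them have an atom in common, decide on membership; 10 non-hydrogen atoms is the largest member's size. What is your reactant, then? It is an open-chain carboxylic acid with one carbon-carbon double bond, between C2 and C7. C2 carries a hydrogen, C7 carries none, and C5, joined to C7 by a single bond, carries one hydrogen. C6 stands one atom away from C7, with C5 between them, and C2 stands one atom away from C5, with C7 between them. Which bonds change? C5-C2 forms, joining the two carbons that flank C7. C5-C6 breaks, which takes the carboxylic acid group off C5, and C6-C7 forms, which puts that group on C7. C7-C2 drops to a single bond. And the product? Its new feature is a three-membered carbon ring of C2, C5 and C7. C7 now bears the amino group and the carboxylic acid group, while C2 and C5 each bear a methyl group and a hydrogen. Measured from the minimum at the reactant end of the path, the two barriers share one level, B3LYP-D3(BJ)/def2-SVP in the gas phase, which also gave geometries and harmonic frequencies; in this class one molecule passes through the saddle point. Vibrations keep half a quantum each even at absolute zero: the zero-point energy; its change on the way to the saddle point goes into the barrier. The electronic barrier of this step, 77.0 kcal/mol, becomes 73.9 kcal/mol with zero-point energy: the correction amounts to -3.1 kcal/mol. Over 257 counted steps of the class: a median correction of -2.0 kcal/mol, -3.1 kcal/mol to -1.3 kcal/mol for four in five; this step's correction lies at the lower end of that range. Taking 2.0 kcal/mol off the electronic barrier of each of these steps gave the one with zero-point energy to within 1.1 kcal/mol in at least four cases in five: the margin to keep. The rule's answer for this step is 75.0 kcal/mol, the calculated barrier 73.9 kcal/mol; they part by 1.1 kcal/mol: inside the margin.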